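`FC(F)(F)[C@H:8]([CH2:5][CH:7]=[CH2:1])[CH:4]=[CH2:9]`

What happens to the atoms of this step, and how high is its barrier?

Start with the ring that the reacting atoms C1, C7, C5, C8, C4 and C9 form at the saddle point, six atoms in a chair, and with the reaction as drawn: `FC(F)(F)[C@H:8]([CH2:5][CH:7]=[CH2:1])[CH:4]=[CH2:9]>>FC(F)(F)/[CH:8]=[CH:4]\[CH2:9][CH2:1][CH:7]=[CH2:5]`.

As drawn, from left to right, this step is a Cope rearrangement.

The reactant is an open chain of six carbons with a double bond at each end, C1-C7 at one end and C4-C9 at the other, and the single bond C5-C8 in the middle. C1 and C9 are methylene ends, C5 is a methylene group, and C7 and C4 each bear one hydrogen. C8 is a stereocentre and bears one hydrogen and the trifluoromethyl group.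

C1-C9 forms and C5-C8 breaks. C7-C5 rises to a double bond and C8-C4 rises to a double bond, while C1-C7 drops to a single bond and C4-C9 drops to a single bond. In the product, C1 and C9 are methylene groups joined to each other, C5 is a methylene end, and C8 is no stereocentre: its trifluoromethyl group stands cis to C9 across the new double bond.

The two barriers are taken from the reactant at its lowest located minimum; one level serves throughout, B3LYP-D3(BJ)/def2-SVP in the gas phase, for geometries and harmonic frequencies too; in this class one molecule passes through the saddle point. Zero-point energy is what a molecule's vibrations keep at absolute zero; a barrier takes in its change from starting point to saddle point. In electronic energy the barrier is 32.4 kcal/mol, with zero-point energy 32.0 kcal/mol: this step's correction comes to -0.4 kcal/mol. 506 steps of the class are counted: their median correction is -1.1 kcal/mol, and four of five run from -1.5 kcal/mol to -0.5 kcal/mol; this step's correction lies over that range. To estimate a further step of this class, take 1.1 kcal/mol off its electronic barrier and expect to be within 0.6 kcal/mol, as for at least four in five counted steps. What the median correction gives here, 31.3 kcal/mol, misses the computed 32.0 kcal/mol by 0.7 kcal/mol: outside the margin. B3LYP-D3(BJ)/def2-SVP puts this step's electronic barrier too low: on the same geometries ωB97M-V/def2-TZVP gives 39.5 kcal/mol.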